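Student: How does this nitrone add to the carbonyl group, and where along the way does the top of the climb lie?

Tutor: Let us take it patiently and begin with what the structures show. In the nitrone `C=C/[CH:4]=[N+:9](/C)[O-:2]`, C4 carries a vinyl group and a hydrogen. Its neighbour N9 carries a methyl group and the formal positive charge, and O2, bonded to N9, carries the formal negative charge. In the partner `C[C:8](C(F)(F)F)=[O:6]`, C8 carries a methyl group and a trifluoromethyl group, and it is doubly bonded to O6.

The reaction as drawn is `C=C/[CH:4]=[N+:9](/C)[O-:2].C[C:8](C(F)(F)F)=[O:6]>>C=C[C@H:4]1[N:9](C)[O:2][C@@:8](C)(C(F)(F)F)[O:6]1`.

As drawn, from left to right, this step is a 1,3-dipolar cycloaddition of a nitrone to a carbonyl group.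

Now read the drawing bond by bond. C4-O6 and O2-C8 are the new bonds. C4-N9 drops to a single bond, and O6-C8 drops to a single bond. The product `C=C[C@@H:4]1[O:6][C@:8](C)(C(F)(F)F)[O:2][N:9]1C` has a ring of five atoms and carries no formal charges. Follow that ring around: it runs from C4 to N9, on to O2, on to C8, on to O6 and back to C4. The vinyl group stays on C4 and the methyl group stays on N9. C8 keeps its methyl and trifluoromethyl groups and now holds two oxygens, O2 and O6.

Before we walk the path, note that here the level is B3LYP-D3(BJ)/def2-SVP in the gas phase, energies are told in electronic energy and a barrier is measured from the complex of the two partners, save where something else is named. Note too that the bond orders are of Wiberg's kind, in the IAO basis. Along the path the bonds change in one stage. The transition state here is endo: the reacting atoms form a ring of five atoms, and the methyl group on C8 points to the side of N9, the middle atom of the dipole.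

Keep your eye on two pairs of atoms, C4 with O6 and O2 with C8. 26% of the way along the stretch of the path in which the bonds change, the electronic energy at B3LYP-D3(BJ)/def2-SVP in the gas phase lies 6.6 kcal/mol above the complex of the two partners; C4-O6 measures 2.48 Å (bond order 0.06), O2-C8 measures 2.13 Å (0.20).

Where does the transition state lie? 66% of the stretch of the path in which the bonds change lies before the transition state.

How high is it? In the calculation, the transition state stands at a barrier of 16.8 kcal/mol in electronic energy above the complex of the two partners at B3LYP-D3(BJ)/def2-SVP in the gas phase. For the same point, the calculation also gives a barrier of 14.0 kcal/mol in electronic energy above the complex of the two partners at ωB97M-V/def2-TZVP//B3LYP-D3(BJ)/def2-SVP in the gas phase.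

How far have the two forming bonds come at the transition state? Early or late is judged here by the bond orders: on average the two forming bonds have come 50% of their way at the transition state (early under 40%, late over 60%), which makes it central; the place on the way, in per cent of the stretch, is a second measure.

Then look again at C4-O6 and O2-C8. 74% of the way along the stretch of the path in which the bonds change, the electronic energy at B3LYP-D3(BJ)/def2-SVP in the gas phase lies 15.7 kcal/mol above the complex of the two partners; C4-O6 measures 1.91 Å (bond order 0.46), O2-C8 measures 1.62 Å (0.70).

From the point at 74% of that stretch the energy has 16.2 kcal/mol yet to fall to the minimum at the product end of the path. The step has a reaction energy of -0.5 kcal/mol in electronic energy between the minima at the two ends of the path at B3LYP-D3(BJ)/def2-SVP in the gas phase. B3LYP-D3(BJ)/def2-SVP puts this step's reaction energy too high: on the same geometries ωB97M-V/def2-TZVP gives -9.4 kcal/mol.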